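Which bonds change in this step, and what can I carry from it to a further step of its class?

Let us read the drawing, `COC(C[N+:8]([B-:3](F)(F)[CH2:7][CH:5]=[CH2:4])=[CH2:9])OC>>COC(C[N:8]([B:3](F)F)[CH2:9][CH2:4][CH:5]=[CH2:7])OC`: on the left-hand side two fluorines sit on B3, the dimethoxyethyl group sits on N8, and C9 is a methylene end double-bonded to N8. As drawn, from left to right, this step is a transfer of the allyl group from boron to the imine carbon within the adduct of an allylborane with an imine, over a ring of six, giving an aminoborane.

The left-hand molecule is one neutral adduct, with a formal minus charge on B3 and a formal plus charge on N8. Its allyl group is bonded to B3 through C7, and C5 links C7 to the terminal alkene carbon C4. Each of C4, C7 and C9 bears two hydrogens, and C5 bears one. The right-hand molecule is also one neutral molecule, an aminoborane, and no atom in it has a formal charge.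

The new bond on the product side is C4-C9, between the terminal alkene carbon and the imine carbon. C7-B3 breaks, and the allyl group is now attached through C4 instead. C4-C5 drops to a single bond, and C5-C7 rises to a double bond, which makes C7 the terminal alkene carbon of the product. N8-C9 also drops to a single bond.

The geometries, the harmonic frequencies and the energies all come from one level, B3LYP-D3(BJ)/def2-SVP in the gas phase; both reaction energies are differences between the reactant and the product, each at its lowest located minimum, product side less reactant side; the class is one in which one molecule becomes another; ideal gases, 1 atm for each species, 298.15 K: so the free energies are defined; the entropy term is the step's change of entropy times minus the temperature, and entropy that is lost gives that term a plus sign. This step has an electronic reaction energy of -23.9 kcal/mol; in free energy it stands at -21.6 kcal/mol: a correction of +2.3 kcal/mol. +0.6 kcal/mol is the entropy term by itself: with the count of molecules unchanged, translation carries over and rotation nearly so; beside the entropy term stands +1.7 kcal/mol of zero-point energy and thermal enthalpy. For the 17,607 computed steps of whatever class in which one molecule becomes another, the largest with 26 non-hydrogen atoms, the median correction is +0.1 kcal/mol, four in five from -1.6 kcal/mol to +3.1 kcal/mol; without a class to go by, the rule by the count of molecules gives the estimate: the electronic reaction energy itself, with a margin of 3.0 kcal/mol. The 192 steps counted for this class have their median correction at +1.5 kcal/mol, and four in five of the corrections lie between +0.5 kcal/mol and +2.6 kcal/mol; the step told here stands inside that range. To estimate the reaction energy in free energy of a further step of this class, add 1.5 kcal/mol to its electronic reaction energy and allow a margin of 1.1 kcal/mol, and at least four in five of the counted corrections lie that near the median; the margins told here describe the correction's spread, not the reaction energy's accuracy; a class whose margin is over half of its median (1.1 kcal/mol on 1.5 kcal/mol) settles the correction's sign in four cases of five and leaves its size between +0.5 kcal/mol and +2.6 kcal/mol: the sign carries over, the amount does not. This step by the count of molecules: -23.9 kcal/mol unchanged, against -21.6 kcal/mol from the calculation, a gap of 2.3 kcal/mol, inside the count's margin of 3.0 kcal/mol. The class's rule yields -23.9 kcal/mol plus 1.5 kcal/mol, that is -22.4 kcal/mol, and leaves 0.8 kcal/mol to the computed -21.6 kcal/mol: inside the class's margin of 1.1 kcal/mol; on this step the class's rule is the closer of the two.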